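Look at the starting molecule with me, `C[C:6](C/[N:1]=[CH:3]\N)=[C:7]=O`. What sits on the reacting atoms? C6 carries a methyl group and a methylene group, and it is doubly bonded to C7, which in turn is doubly bonded to an oxygen atom. The methylene group leads on to N1. N1 is doubly bonded to C3, and C3 bears a hydrogen atom and an amino group. So the two double bonds that matter belong to one chain, with a single methylene carbon between C6 and N1.

Now look at the product, `C[C:6]12C[N:1]1[CH:3](N)[C:7]2=O`. Which bonds are new? C3-C7 forms and C6-N1 forms. As drawn, C6-C7 drops to a single bond, and C3-N1 drops to a single bond as well. The oxygen atom stays doubly bonded to C7, and the amino group stays on C3. What does the saddle point look like? There the reacting atoms N1, C3, C7 and C6 form a ring of four atoms.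

You want energies next, and that calls for a convention: the level is B3LYP-D3(BJ)/def2-SVP in the gas phase and the energies are given in electronic energy, unless something else is named; a barrier is counted from the minimum at the reactant end of the path. The saddle point and the minima on both sides of it were optimised at that level, and each of the two other levels enters as a single point on those geometries.

That leaves you with open questions. What does a change of level do to the height of this barrier? And how high is the barrier at each level?

Take the shifts before anything else. You find that going from B3LYP-D3(BJ)/def2-SVP to M06-2X/def2-TZVP//B3LYP-D3(BJ)/def2-SVP, in electronic energy in the gas phase, raises the barrier, counted from the minimum at the reactant end of the path, by 4.6 kcal/mol. For the remaining level, going from B3LYP-D3(BJ)/def2-SVP to ωB97M-V/def2-TZVP//B3LYP-D3(BJ)/def2-SVP, in electronic energy in the gas phase, raises the barrier, counted from the minimum at the reactant end of the path, by 1.8 kcal/mol.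

Now the heights themselves, with the levels in the same order: on the geometries optimised at B3LYP-D3(BJ)/def2-SVP, the saddle point's and those of the minima on both sides, the barrier in electronic energy above the minimum at the reactant end of the path in the gas phase comes to 48.5 kcal/mol at B3LYP-D3(BJ)/def2-SVP, 53.1 kcal/mol at M06-2X/def2-TZVP and 50.4 kcal/mol at ωB97M-V/def2-TZVP.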